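For the reaction `FC(F)(F)[C:10]([CH:7]=[C:6]=[O:1])=[O:4].C[C:5](c1cccc(C(F)(F)F)c1)=[O:2]>>C[C@@:5]1(c2cccc(C(F)(F)F)c2)[O:4][C:10](C(F)(F)F)=[CH:7][C:6](=[O:1])[O:2]1`, which bonds change, what barrier does the step have in two calculations on one set of geometries, where does it stand among the steps of its class, and what is to be allowed for on a next step of that class?

The step drawn here, read from left to right, is a [4+2] cycloaddition of an alpha-oxoketene with a carbonyl compound to a 1,3-dioxin-4-one.

C10 of the alpha-oxoketene carries a trifluoromethyl group and a carbonyl oxygen, O4, and it is bonded to C7. C7 carries one hydrogen and is joined by a double bond to C6, and C6 is joined by a double bond to O1: this is the ketene unit, and C6 bears no further substituent. In the other molecule, C5 is a ketone carbon. It carries a methyl group, a benzene ring with a trifluoromethyl group in the meta position, and a carbonyl oxygen, O2. The chain O4, C10, C7, C6 of the oxoketene takes up the pair C5 and O2 of the ketone.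

Two bonds form between the molecules. O4-C5 joins the oxoketene's carbonyl oxygen to the ketone carbon, and C6-O2 joins the ketene carbon to the ketone oxygen. O4-C10 drops to a single bond, C7-C6 drops to a single bond, and C5-O2 drops to a single bond. C10-C7 rises to a double bond. O1 stays on C6 as a carbonyl oxygen, drawn with a double bond on both sides of the arrow.

The new ring of the product is six-membered. C5 is now a stereocentre that bears O2 and O4 beside its methyl group and its benzene ring, and C10 bears O4 and its trifluoromethyl group.

Both barriers are electronic energies in the gas phase, counted from the complex of the two partners, on geometries from B3LYP-D3(BJ)/def2-SVP. The two molecules first bind to a complex that lies 10.3 kcal/mol below them at B3LYP-D3(BJ)/def2-SVP; the saddle point lies above that complex and 3.7 kcal/mol below the separated molecules: hence the barriers here count from the complex. The depth of the complex is no sharp number here: in a double-zeta basis close partners borrow each other's basis functions, and that lowers both the complex and the transition state by a few kcal/mol against the separated molecules. +1.1 kcal/mol: by so much this step's barrier moves from B3LYP-D3(BJ)/def2-SVP, 6.6 kcal/mol, to B3LYP-D3(BJ)/def2-TZVP, 7.7 kcal/mol. That move has a median of +1.7 kcal/mol in its class (248 steps computed alike) and runs from +0.8 kcal/mol to +2.4 kcal/mol in eight of ten: this step lies inside that span. A next step of this class computed alike: its barrier at B3LYP-D3(BJ)/def2-SVP plus the class's median, give or take 0.9 kcal/mol, is what to expect at B3LYP-D3(BJ)/def2-TZVP: it held in eight of ten or more of these steps. For this step the sum is 8.3 kcal/mol and the barrier at B3LYP-D3(BJ)/def2-TZVP 7.7 kcal/mol: 0.6 kcal/mol apart, within the allowance; without the median added the miss is 1.1 kcal/mol; this step is itself among the 248 steps counted.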